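`Clc1ccc([C@@H:4]([CH:1]=[CH2:8])[S:7][C:5]#[N:3])cc1>>Clc1ccc(/[CH:4]=[CH:1]/[CH2:8][N:3]=[C:5]=[S:7])cc1`

`C1CCC([C@@H:4]([CH:1]=[CH2:8])[S:7][C:5]#[N:3])C1>>C1CCC(/[CH:4]=[CH:1]/[CH2:8][N:3]=[C:5]=[S:7])C1`

The two reactions shown share their class: either one, taken from left to right as drawn, is a [3,3]-sigmatropic rearrangement of an allylic cyanate or thiocyanate to an isocyanate or isothiocyanate.

The single change between the two structures is the group on C4: a 4-chlorophenyl ring in the 4-chlorophenyl member, a cyclopentyl ring in the cyclopentyl member. On the left-hand side of each reaction stands an allylic thiocyanate. There C4 carries the group, a hydrogen, the sulfur S7 and the alkene carbon C1; C1 is doubly bonded to the terminal methylene carbon C8; and S7 is joined to C5, which is triply bonded to N3. On the right-hand side stands an isothiocyanate, in which a chain of C4, C1 and C8 ends at N3, and N3 is joined through C5 to S7. The bond changes are the same in both members. N3-C8 forms and S7-C4 breaks. C4-C1 rises to a double bond and C1-C8 drops to a single bond. C5-S7 rises to a double bond, while N3-C5, triple on the left-hand side, is double on the right-hand side. The changed group sits directly on C4 on both sides: on the left-hand side C4 is the carbon bonded to S7, and on the right-hand side it is an end of the double bond to C1.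

Two reaction energies within 1.0 kcal/mol of each other are too close to call; otherwise the more negative one is named as the lower; the four reaction energies are electronic energies, computed at B3LYP-D3(BJ)/def2-SVP; reactants and products keep their gas-phase structures, and the solvent model is applied to these in a single-point calculation; right-hand side less left-hand side, taken between the reactant and the product, each at its lowest located minimum: that is either member's reaction energy.

In the gas phase, -17.2 kcal/mol is computed as the reaction energy of the 4-chlorophenyl member, -12.3 kcal/mol as that of the cyclopentyl member; the 4-chlorophenyl member's reaction energy is the lower of the two, by 4.9 kcal/mol.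

The 4-chlorophenyl member's reaction energy in a conductor-like polarizable continuum model of acetonitrile amounts to -15.3 kcal/mol, the cyclopentyl member's to -10.1 kcal/mol; the two differ by 5.2 kcal/mol, with the 4-chlorophenyl member the lower.

The difference, the cyclopentyl member's reaction energy less the 4-chlorophenyl member's, is what a formal exchange would cost or give: the cyclopentyl member's reaction forwards together with the 4-chlorophenyl member's backwards.

The shifts from the gas phase to the conductor-like model of acetonitrile are +1.9 kcal/mol (the 4-chlorophenyl member) and +2.2 kcal/mol (the cyclopentyl member); the difference was +4.9 kcal/mol and becomes +5.2 kcal/mol: a change of 0.3 kcal/mol.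

In this class, where 205 pairs of 147 reactions are counted, the median sizes are 2.8 kcal/mol for the shift of a reaction energy and 0.5 kcal/mol for the change of a difference; in eight pairs out of ten the change stays at 1.0 kcal/mol or less; for the 151 pairs that can be ranked in the gas phase, the ranking in the conductor-like model of acetonitrile is the same in 136, reversed in none and too close to call in 15; this pair was itself counted.

For a pair of the class that was not counted, estimate the difference in the conductor-like model of acetonitrile by the one in the gas phase; eight times out of ten the two lie within 1.0 kcal/mol; the lower member stays the lower in 136 of 151 pairs that can be ranked; for a single reaction energy the median shift is 2.8 kcal/mol, two times the difference's 0.5 kcal/mol or more; what is measured is the change of medium, not the error of the continuum model.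

This pair's own difference changes by 0.3 kcal/mol between the two settings, within the rule's 1.0 kcal/mol; the ranking is the same both times: the 4-chlorophenyl member lies lower in the gas phase and in the conductor-like model of acetonitrile.

How often such an estimate holds was counted on some computed cases of the class; for further cases it may hold less often.

The gas-phase reaction energies are better taken from ωB97M-V/def2-TZVP, which on the same geometries gives -7.7 kcal/mol for the 4-chlorophenyl member and -4.4 kcal/mol for the cyclopentyl member.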